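`C[C:1]([CH3:6])=[CH:4][N-:10][N+:5]#[C:9]c1ccc(C(F)(F)F)cc1`

Start with who sits where. C9 stands at one end of the chain, and its only partners are N5 and a phenyl ring with a trifluoromethyl group para to C9. At the other end, C6 is a methyl carbon on C1, and H6 is one of its three hydrogens. C1 also holds a second methyl group, and C4 next to it bears one hydrogen and is tied to N10.

The step as drawn: `C[C:1]([CH3:6])=[CH:4][N-:10][N+:5]#[C:9]c1ccc(C(F)(F)F)cc1>>C[C:1](=[CH2:6])/[CH:4]=[N:10]\[N:5]=[CH:9]\c1ccc(C(F)(F)F)cc1`.

The step drawn here, read from left to right, is a [1,6] shift of hydrogen from a methyl group, cis to the dipole on the far carbon of the vinyl group, to the nitrile carbon of an N-vinyl nitrile imine, giving an azine.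

This shift is one of two rival steps of this nitrile imine, and this calculation does not show it to beat the other, ring closure to a 4H-pyrazole.

Left side, then. The reactant is an open chain and carries two formal charges: N10 is negative and N5 is positive. The two nitrogens are joined by a single bond, C1-C4 is a double bond, C4-N10 is a single bond, and N5-C9 is a triple bond.

The right side is the azine, also an open chain, and it carries no formal charge. H6 passes from C6 to C9: H6-C9 is the new bond on the product side, and H6-C6 is gone. Four more bonds differ between the two drawings. C6-C1 rises to a double bond, which leaves C6 as a methylene end. C4-N10 rises to a double bond. C1-C4 drops to a single bond. N5-C9, triple on the left, is drawn double on the right. C9 now has three partners: N5, the former H6 and the ring.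

The two levels differ in how the energy is computed, not in the structures: the geometries are those of B3LYP-D3(BJ)/def2-SVP; the comparison is of electronic energies in the gas phase; a reaction energy is the difference between the reactant and the product, each at its lowest located minimum.

From B3LYP-D3(BJ)/def2-SVP to ωB97M-V/def2-TZVP this step's reaction energy goes from -20.0 kcal/mol to -27.0 kcal/mol: the reaction energy shifts by -7.0 kcal/mol.

Over 99 counted steps of this class, shifts run from -8.6 kcal/mol to -5.9 kcal/mol in eight cases of ten, with a median of -7.2 kcal/mol; this step, one of those counted, lies inside that span.

For a further step in this class, the class's rule gives that step's reaction energy at ωB97M-V/def2-TZVP as the one at B3LYP-D3(BJ)/def2-SVP less 7.2 kcal/mol, allowing 1.4 kcal/mol (how far that span reaches from its median); it is the shift's spread that the margin measures: how near either level comes to the true value is another matter.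

For this step the rule yields -20.0 kcal/mol less 7.2 kcal/mol, that is -27.2 kcal/mol; the value computed at ωB97M-V/def2-TZVP is -27.0 kcal/mol, 0.2 kcal/mol away, inside the margin; the rule aside, 7.0 kcal/mol separates the value at B3LYP-D3(BJ)/def2-SVP from the value at ωB97M-V/def2-TZVP.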